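Let us put the pair on the board. One reaction is `COC/[CH:1]=[CH:7]/[CH:3]=[CH2:8].N#C[C:6](C#N)=[CH2:2]>>COC[C@@H:1]1[CH:7]=[CH:3][CH2:8][CH2:2][C:6]1(C#N)C#N`; for the other we replace the diene by `[CH2:8]=[CH:3]/[CH:7]=[CH:1]/OC` and keep the same partner, `[CH2:2]=[C:6](C#N)C#N`. What can we read off as drawn? C6 carries two cyano groups, and C2 beside it carries only hydrogens. C8 is a bare methylene end of the diene, and C1, at the other end, carries the group we vary. Two bonds form, C8-C2 and C1-C6. So the varied group sits directly on an atom that gains a bond. In one member C1 bears a methoxymethyl group, with a methylene between C1 and the oxygen. In the other member C1 bears a methoxy group, and the oxygen is bonded to C1 itself. That one methylene is the whole change.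

Now we can ask what someone holding only these structures would expect. The forecaster reasoned that the oxygen lone pair of the methoxy diene would conjugate into the diene. The forecaster argued that the methoxymethyl group should act as a plain alkyl group with a weak inductive pull. It expected the attached oxygen and the two cyano groups to reinforce each other. The forecaster concluded that the methoxy member should have the lower barrier. The forecaster also guessed a figure for the gap between the two barriers.

Here the level is ωB97M-V/def2-TZVP//B3LYP-D3(BJ)/def2-SVP in the gas phase, energies are told in electronic energy and a barrier is measured from the separated molecules, save where something else is named. On the direction of the effect, the blind forecast that the methoxy member would have the lower barrier holds: the barrier in electronic energy above the separated molecules at ωB97M-V/def2-TZVP//B3LYP-D3(BJ)/def2-SVP in the gas phase for the methoxy member, 7.5 kcal/mol, is lower than that for the methoxymethyl member, 10.9 kcal/mol. The blind forecast of 5.0 kcal/mol for the gap by which the methoxy member would lie below the other, both barriers taken in electronic energy above the separated molecules at ωB97M-V/def2-TZVP//B3LYP-D3(BJ)/def2-SVP in the gas phase, came out 1.6 kcal/mol too large, which counts as a hit. Reading from one member to the other, the barrier in electronic energy above the separated molecules at ωB97M-V/def2-TZVP//B3LYP-D3(BJ)/def2-SVP in the gas phase of the methoxymethyl member lies 3.4 kcal/mol above that of the methoxy member.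

Next we turn to the two transition states, and we need our terms for that. Bond orders are Wiberg bond orders in the IAO basis and charges are IAO charges, at B3LYP-D3(BJ)/def2-SVP. The group we changed sits on C1. The bond to ask about now is C1-C6. The two members are about the same in the C1-C6 distance, the charge on C8 and the charge on C2, all at the transition state. Then we walk to the other end of the diene and look at the second new bond. There, C8-C2 at the transition state of the methoxy member, 2.04 Å, is longer than that bond at the transition state of the methoxymethyl member, 2.00 Å.

Within each member we can now set the two new bonds against each other. C8-C2 is further along than C1-C6 at the transition state of the methoxy member. Likewise, C8-C2 is further along than C1-C6 at the transition state of the methoxymethyl member. As for the place on the path, the transition state is early in both members.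

Back on the atom that bears the group, the charge on C1 at the transition state of the methoxymethyl member, -0.07 e, is more negative than that at the transition state of the methoxy member, 0.14 e. Across the forming bond, the calculation has C6 with a charge of -0.16 e at the transition state of the methoxy member, beside C6 with a charge of -0.14 e at the transition state of the methoxymethyl member.

We follow the path to its end, where `COC[C@@H]1C=CCCC1(C#N)C#N` and `CO[C@@H]1C=CCCC1(C#N)C#N` stand, each with a ring of six atoms. The reaction energy in electronic energy between the separate, relaxed molecules of the two sides at ωB97M-V/def2-TZVP//B3LYP-D3(BJ)/def2-SVP in the gas phase for the methoxy member, -41.9 kcal/mol, is higher than that for the methoxymethyl member, -48.0 kcal/mol. One last pair of barriers goes on the board: the barrier in electronic energy above the separated molecules at B3LYP-D3(BJ)/def2-SVP in the gas phase for the methoxy member, 0.0 kcal/mol, is lower than that for the methoxymethyl member, 2.5 kcal/mol.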